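`Nc1c[nH:6][c:2](N)[cH:8]1`

Question: how does H8 travel from C8 to C2 in `Nc1c[nH:6][c:2](N)[cH:8]1`, where on the path does the transition state lie, and how high is the barrier?

The bonds change within a ring of three atoms: C2, C8 and H8. C2 and C8 are neighbours in the five-membered ring of the reactant, written with labels as `Nc1c[nH:6][c:2](N)[cH:8]1`. C2 carries an amino group and is also bonded to the ring nitrogen N6, which bears its own hydrogen. C8 carries H8 and sits between C2 and the other carbon that bears an amino group. In the product, `NC1=[C-:8][C@H:2](N)[NH:6][CH+]1`, the former H8 stands on C2, which now has four single bonds as drawn, and C8 is left with a formal negative charge, while the ring carbon on the other side of N6 is drawn with a formal positive charge. Two bonds change as drawn. C2-H8 forms. C8-H8 breaks. The whole reaction is `Nc1c[nH:6][c:2](N)[cH:8]1>>NC1=[C-:8][C@H:2](N)[NH:6][CH+]1`.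

Three things are open. Where do the two bonds to H8 stand when the hydrogen is between its two carbons? Where does the transition state lie on the path? How high is the barrier, and what is left of that height at the product end?

Two conventions come in at this point. For the energies, barriers are counted from the minimum at the reactant end of the path; unless something else is named they are given in electronic energy, in the gas phase, at B3LYP-D3(BJ)/def2-SVP. For the bonds, the bond orders are of Wiberg's kind, in the IAO basis and the charges are IAO charges.

The walk along the path begins where H8 sits between C8 and C2, and the things to look at there are its two distances and the two bond orders. The calculation gives that at 47% of the stretch of the path in which the bonds change the electronic energy at B3LYP-D3(BJ)/def2-SVP in the gas phase is 69.9 kcal/mol above the minimum at the reactant end of the path, with C2-H8 at 1.30 Å (bond order 0.42), C8-H8 at 1.35 Å (0.47).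

How does each bond reach its own midpoint? By the calculation, C8-H8 is half changed at 45% of the stretch of the path in which the bonds change, and C2-H8 is half changed at 49% of that stretch.

Next comes the location of the saddle point. According to the calculation, the transition state lies at 63% of that stretch. In terms of bond change, judged by how far the bond changes have come, the transition state is late. As for the two bonds to H8 at that place, C8-H8 and C2-H8 are about equally far along at the transition state. On the shape of the profile, the path runs in one stage.

Now the height. For the shift of H8 the calculation gives a 72.4 kcal/mol barrier in electronic energy above the minimum at the reactant end of the path at B3LYP-D3(BJ)/def2-SVP in the gas phase. A second treatment on the same geometries yields a 69.6 kcal/mol barrier in electronic energy above the minimum at the reactant end of the path at ωB97M-V/def2-TZVP//B3LYP-D3(BJ)/def2-SVP in the gas phase.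

What remains is the product end of the path. The things to look at there are the distance of H8 from the carbon it has left, the length of its bond to C2, and the energy that the molecule still holds. The calculation gives that at 96% of the stretch of the path in which the bonds change the electronic energy at B3LYP-D3(BJ)/def2-SVP in the gas phase is 69.4 kcal/mol above the minimum at the reactant end of the path, with C2-H8 at 1.13 Å (bond order 0.84), C8-H8 at 1.87 Å (0.07).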